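In `CC/[CH:1]=[N+:2](/C)[CH2-:6].C[C:8]#[C:3]Br>>CC[C@H:1]1[N:2](C)[CH2:6][C:8](C)=[C:3]1Br` the bonds to be made are C1-C3 and C6-C8, and the multiple bonds to be reduced by one order are C1-N2, double on the left, and C3-C8, triple on the left. As drawn, from left to right, this step is a 1,3-dipolar cycloaddition of an azomethine ylide to an alkyne. The azomethine ylide is a chain of three atoms, C1, N2 and C6. C1 carries an ethyl group and one hydrogen and is double-bonded to N2. N2 carries a methyl group and the formal positive charge. C6 is a methylene end, joined to N2 by a single bond, and it carries the formal negative charge. The two formal charges cancel, and the ylide is neutral overall. In the alkyne, C8 carries a methyl group and C3 carries a bromine atom, and neither of these two carbons bears a hydrogen. The ends of the two molecules pair up in one definite way: C1, the ethyl-bearing end of the ylide, bonds to C3, the carbon with the bromine, and C6, the methylene end, bonds to C8, the carbon with the methyl group. At the saddle point the reacting atoms C1, N2, C6, C8 and C3 form a ring of five atoms. New in the product is a ring of five atoms, closed by C1-C3 and C6-C8 and free of formal charges. C1-N2 drops to a single bond, which leaves N2 a neutral amine nitrogen with its methyl group. C3-C8 is now the ring's double bond, and C1 is a stereocentre with the configuration drawn. On geometries from B3LYP-D3(BJ)/def2-SVP throughout: electronic energies in the gas phase, with barriers from the complex of the two partners. The barriers here count from the complex to which the two molecules first bind: at B3LYP-D3(BJ)/def2-SVP it lies 5.8 kcal/mol below them, and from them the barrier would read -1.2 kcal/mol, a negative number. The depth of the complex is no sharp number here: in a double-zeta basis close partners borrow each other's basis functions, and that lowers both the complex and the transition state by a few kcal/mol against the separated molecules. The barrier of this step: 4.6 kcal/mol at B3LYP-D3(BJ)/def2-SVP; 6.1 kcal/mol at ωB97M-V/def2-TZVP; the move, +1.5 kcal/mol. Of its class 137 steps are computed alike: for them that move has a median of +1.1 kcal/mol, and eight of ten lie between 0.0 kcal/mol and +1.7 kcal/mol: this step lies inside that span. In eight of ten or more of these steps the class's median, added to the barrier at B3LYP-D3(BJ)/def2-SVP, gave the barrier at ωB97M-V/def2-TZVP to within 1.1 kcal/mol: on a next step of the class computed alike allow for that much. This step's own sum, 5.7 kcal/mol, misses its barrier at ωB97M-V/def2-TZVP by 0.4 kcal/mol: within the allowance; with nothing added the two barriers lie 1.5 kcal/mol apart; this step is one of the 137 steps counted.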